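`C[C:2]#[N+:3][O-:8].COC[C:6]#[CH:1]>>COC[c:6]1[o:8][n:3][c:2](C)[cH:1]1`

`C[C:2]#[N+:3][O-:8].COB(OC)[C:6]#[CH:1]>>COB(OC)[c:6]1[o:8][n:3][c:2](C)[cH:1]1`

The two reactions shown share their class: either one, taken from left to right as drawn, is a 1,3-dipolar cycloaddition of a nitrile oxide to an alkyne.

The single change between the two reactions is the group on C6: a methoxymethyl group in the methoxymethyl member, a dimethoxyboryl group in the dimethoxyboryl member. The left-hand side of each reaction holds two molecules. One, shared by both members, is a nitrile oxide in which C2 carries a methyl group and is triple-bonded to N3, and N3, with a formal positive charge, is bonded to O8, with a formal negative charge. The other is a terminal alkyne, with a triple bond between C1, which bears hydrogen, and C6, which bears the varied group. The right-hand side of each reaction holds one molecule, a five-membered ring of C6, O8, N3, C2 and C1 with no formal charges. Two bonds stand there that the left-hand side lacks: C2-C1 and O8-C6. The triple bonds C2-N3 and C1-C6 are gone, and each of these atom pairs remains joined by a ring bond. In the methoxymethyl member the group is attached to C6 through its methylene carbon, in the dimethoxyboryl member through boron. On each side the group sits directly on C6, an atom whose bonds change: an alkyne carbon on the left, a ring atom bonded to O8 on the right.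

Both reaction energies are defined alike: the difference between the separate, relaxed molecules of the two sides, with the left-hand side subtracted; neither kind of energy has structures of its own: structures and harmonic frequencies are those of B3LYP-D3(BJ)/def2-SVP; what is compared throughout is the reaction energy at B3LYP-D3(BJ)/def2-SVP in the gas phase; reaction energies are ranked with their signs, the more negative being the lower, and not ranked at 1.0 kcal/mol or less apart; the conditions behind a free energy are an ideal gas at 1 atm for each molecule, and 298.15 K; both reactions join two molecules into one; the entropy lost with the free motion of two molecules enters only the free energy, with a plus sign. The reaction energies in electronic energy are -82.6 kcal/mol (the methoxymethyl member) and -78.1 kcal/mol (the dimethoxyboryl member); the methoxymethyl member's reaction energy is the lower of the two, by 4.5 kcal/mol. Taken in free energy, the reaction energy is -65.5 kcal/mol in the methoxymethyl member's case and -60.7 kcal/mol in the dimethoxyboryl member's, so that the methoxymethyl member lies 4.8 kcal/mol lower. Run the dimethoxyboryl member's reaction forwards and the methoxymethyl member's backwards, on paper: the energy of that exchange is the dimethoxyboryl member's reaction energy less the methoxymethyl member's. Between electronic energy and free energy the shifts in reaction energy are +17.1 kcal/mol for the methoxymethyl member, +17.4 kcal/mol for the dimethoxyboryl member; the difference between the two changes by 0.3 kcal/mol, from +4.5 kcal/mol to +4.8 kcal/mol. Within the class (245 counted pairs from 172 reactions), one reaction energy shifts by 17.8 kcal/mol and a pair's difference by 0.7 kcal/mol (median sizes); in eight pairs out of ten the difference changes by 1.3 kcal/mol at most; a lower member is named in electronic energy in 156 pairs; in free energy that member stays lower in 143, gives way in none, and the call is too close in 13; this pair was itself counted for the class. For a pair of the class that was not counted, the difference in free energy can be put equal to the one in electronic energy, a rule that is off by 1.3 kcal/mol or less eight times out of ten; in 143 of the 156 ranked pairs the lower member stays the same; one reaction energy alone shifts by 17.8 kcal/mol in the median, at least double the 0.7 kcal/mol of a difference; the accuracy of the harmonic treatment is not what these counts test. In this pair the difference changes by 0.3 kcal/mol, within the rule's 1.3 kcal/mol; the methoxymethyl member stays the lower member, in electronic energy and in free energy.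

How often such an estimate holds was counted on some computed cases of the class; for further cases it may hold less often.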